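On the left stands `[CH:9]#[N+:3][NH-:6]`, a chain of three heavy atoms. C9 carries one hydrogen and is joined by a triple bond to N3, which bears the formal positive charge. N3 is joined by a single bond to N6, which carries one hydrogen and bears the formal negative charge. The other partner is `C1COC(C[C:8]#[CH:5])O1`. Its triple bond lies between C5 and C8. C5 is the terminal carbon and carries one hydrogen. C8 carries a methylene group, and this group links it to a five-membered ring of three carbon atoms and two oxygen atoms, at the ring carbon that stands between the two oxygens.

The right side of the drawing is `C1COC(C[c:8]2[nH:6][n:3][cH:9][cH:5]2)O1`.

As drawn, from left to right, this step is a 1,3-dipolar cycloaddition of a nitrile imine to an alkyne.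

Reading the two sides against each other, two bonds form: C9-C5 and N6-C8. These two close a new five-membered ring of C9, C5, C8, N6 and N3. Each hydrogen stays on its own atom: on C9, on C5 and on N6. The side chain with its oxygen ring stays on C8, so in the new ring it stands next to N6. The triple bonds C9-N3 and C5-C8 of the left side are drawn as ring bonds on the right.

Three things stay open in the drawing: the place of the transition state on the path, its height, and how far the forming bonds have come there. Throughout, the level is B3LYP-D3(BJ)/def2-SVP in the gas phase, the energies are given in electronic energy and a barrier is counted from the complex of the two partners, unless something else is named. Also, by bond order is meant the Wiberg bond order in the IAO basis, by charge the IAO charge.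

Where does the transition state lie? The transition state comes at 20% of the stretch of the path in which the bonds change. The atoms to look at are C9 and C5, and N6 and C8: at 20% of the stretch of the path in which the bonds change, the electronic energy at B3LYP-D3(BJ)/def2-SVP in the gas phase is 16.0 kcal/mol above the complex of the two partners, with C9-C5 at 2.30 Å (bond order 0.24), N6-C8 at 2.47 Å (0.18).

How high is the barrier? The calculation gives a 16.0 kcal/mol barrier above the complex of the two partners, in electronic energy at B3LYP-D3(BJ)/def2-SVP in the gas phase. Beside it stands a 16.5 kcal/mol barrier above the complex of the two partners, in electronic energy at ωB97M-V/def2-TZVP//B3LYP-D3(BJ)/def2-SVP in the gas phase.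

How far have the two forming bonds come at the transition state? At the transition state the two forming bonds stand, on average, at 16% of their change in bond order; under 40% counts as early and over 60% as late, so it is early; the per cent of the stretch measures something else, the place on the way.

The path runs in one stage. Then look at C9 and C5, and at N6 and C8, once more: at 97% of the stretch of the path in which the bonds change, the electronic energy at B3LYP-D3(BJ)/def2-SVP in the gas phase is 84.0 kcal/mol below the complex of the two partners, with C9-C5 at 1.45 Å (bond order 1.26), N6-C8 at 1.48 Å (1.16).

The point at 97% of that stretch is not the path's end: its energy stands 17.7 kcal/mol above the minimum at the product end of the path. The step has a reaction energy that comes to -101.7 kcal/mol between the minima at the two ends of the path, in electronic energy at B3LYP-D3(BJ)/def2-SVP in the gas phase.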